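`c1(cc(cc(c1)Cl)-c1cnc[c:3](NC(=[O:4])c2cn(C)nc2C)[c:9]1[N:1]1[CH2:5][CH2:10][CH:7]([NH2:6])[CH2:2][CH2:11]1)Cl`

I start beside the moving part. Pyridine carbon C9 holds N1. On one side of C9 sits C3, which carries an amide nitrogen. That amide runs through its carbonyl, with oxygen O4, to a dimethylpyrazole. On the other side of C9 sits a ring carbon bearing a dichlorophenyl group. I draw the whole molecule now: `c1(cc(cc(c1)Cl)-c1cnc[c:3](NC(=[O:4])c2cn(C)nc2C)[c:9]1[N:1]1[CH2:5][CH2:10][CH:7]([NH2:6])[CH2:2][CH2:11]1)Cl`

No bond forms or breaks: this is a piperidine ring passing out of its chair. I walk around it: C5-C10-C7-C2-C11-N1, and back to C5. N1 is the ring's link to the pyridine. C7 stands across the ring from N1 and carries the amino nitrogen N6, with its hydrogen H6. When C7 folds, N6 travels with it. H6 then goes along at the tip of that arm. I keep my eye on that tip and on the carbonyl oxygen O4 across the way.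

The origin of coordinates and energies is OrbMol v2, a neural network potential. The drawing leaves me with questions. Where does N6 point at the start? What shape does the ring reach at the end? Does N1 stay pyramidal on the way? How far does the ring turn about C9-N1? Can H6 reach O4?

I take the start first. N6 on C7 is axial in the starting chair. Now the whole path. From the chair the ring passes to a boat-like form. The total pucker of the ring goes from 0.57 Å in the chair to 0.57 Å at the saddle and to 0.69 Å in the boat-like form. Next I look at the ring nitrogen. The total of the bond angles around N1 is about 355° in the chair, 360° at the saddle point and about 360° in the boat-like form. Then I look along the bond to the pyridine. The departure from flat about C9-N1 measures about 60° at the saddle. Now the arm and the carbonyl. The contact H6···O4 measures 2.1 Å in the transition structure, against 3.3 Å in the chair and 2.2 Å in the boat-like form.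

I note where the numbers come from. The potential imitates ωB97M-V with def2-TZVPD. With the shapes in hand, I turn to the energies.

Barriers count from the starting form, as gas-phase electronic energy. The climb costs a barrier of 8.6 kcal/mol. The barrier comes from a single starting conformer. The end lies 4.6 kcal/mol above the start. From the boat-like form I read a return barrier of 4.0 kcal/mol. Whether this chair is the lower of the two was not computed. Other ways out of this chair, and the other chair, were not computed.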